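On the board we have an open chain: a formyl group on an imine carbon, a methylene link, and an amidine carbon with its amino group and its imine nitrogen. The product is a three-membered carbon ring that keeps an imine outside the ring and has an amino group and a formamide nitrogen on one ring carbon.

`[H]/N=[C:4](\C/[C:7](N)=[N:8]/[H])[CH:1]=O>>[H]/N=[C:4]1\C[C:7]1(N)[NH:8][CH:1]=O`

C7-C4 forms, C1-N8 forms, and C4-C1 breaks.

Bond by bond, the Wiberg order (IAO basis, at B3LYP-D3(BJ)/def2-SVP) at the reactant end of the path, then at the transition state, then at the product end: C7-C4 0.01, 0.36, 0.93; C1-N8 0.00, 0.91, 1.19; C4-C1 0.98, 0.35, 0.00; C7-N8 1.79, 1.18, 1.00.

C1-N8 joins the formyl carbon to the imine nitrogen of the amidine, C7-C4 closes the ring across the methylene, and the calculation finds that of the bonds that form or break, C1-N8, which forms, has come furthest at the transition state, 76% of its change in bond order, and C7-C4, which forms, least, 38%.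

A synchronicity of 1 would mean that the bonds that form or break (C7-C4, C1-N8 and C4-C1) have all gone through the same share of their change in bond order at the transition state; it is 0.82, and the bonds that only change their order are not counted in it.

Atom by atom, the IAO charge, at B3LYP-D3(BJ)/def2-SVP, in e at the reactant end of the path, the transition state, the product end: C4 0.15, 0.03, 0.15; C1 0.26, 0.26, 0.31; N8 -0.52, -0.38, -0.33; C7 0.28, 0.29, 0.19.

C4 is the imine carbon of the chain, between the formyl group and the methylene, and we see that of the three places it is at the transition state that C4 is most negative: by 0.12 e against the reactant end of the path, by 0.12 e against the product end.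

N8 is the imine nitrogen of the amidine, which ends as the formamide nitrogen bonded to C1, and among the labelled atoms N8 has become more positive by 0.14 e on the way to the transition state, more than any other.

Reactant end of the path, transition state, product end: in that order, the sum of the Wiberg orders of the changing bonds that end at one atom: C4 (C7-C4 and C4-C1): 0.99, 0.71, 0.93, the transition state's the lowest of the three; N8 (C1-N8 and C7-N8): 1.79, 2.09, 2.19, the transition state's neither the lowest nor the highest of the three by as much as 0.10.

Lowest at the transition state, by 0.10 or more against both ends, in 95, neither lowest nor highest by that much in 5, highest in 0: that is how the sum of the orders of an atom's changing bonds stands in every 100 labelled atoms, in the steps computed for this set as this one was, that have two or more such bonds and are more negative at the transition state than at either end of the path; C4 is among the 95 with the lowest sum at the transition state.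

For the migration of the formyl group through the ring of four reacting atoms, we get a 72.9 kcal/mol barrier in electronic energy above the minimum at the reactant end of the path at ωB97M-V/def2-TZVP//B3LYP-D3(BJ)/def2-SVP in the gas phase.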